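A forecaster saw only the drawn structures, the bonds that change, the setting of the calculation and the question asked; no computed number reached it. The reaction as drawn is `C1[C@@H]2[N:9](C[C@H](c3cccc(F)c3)[C@H]2[C@@H](O)CCC1)Cc1ccccc1.[CH2:6]([Br:5])C=C>>C=C[CH2:6][N@+:9]1(Cc2ccccc2)C[C@H](c2cccc(F)c2)[C@H]2[C@@H](O)CCCC[C@@H]21.[Br-:5]`. In kind, the step is a substitution of halide by a tertiary amine. In the substrate, N9 is a member of a five-membered ring fused to a seven-membered carbocycle, and it bears a benzyl group. In the allyl bromide, C6 is the methylene carbon bonded to Br5 and to the vinyl group. N9-C6 forms and C6-Br5 breaks. The product has a formal positive charge on N9, and Br5 appears as bromide.

The forecaster reasoned that separating the developing charges would be costly. The forecaster pictured a backside attack of N9 on C6 and a transition state lying late, so C6-Br5 should be stretched and N9-C6 should be short. The forecaster thought the vinyl group would lower the barrier. It expected primary C6 to be open to attack. It reasoned that the groups around N9 would raise the energy somewhat. The forecaster argued that the large substrate would stabilize the charge-separated transition state. It reasoned that the hydroxyl group might also attract the departing bromide. The forecaster concluded that these attractions would pull the apparent barrier below the intrinsic one.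

A neural network potential named OrbMol v2 gave both geometries and energies. Numbers mean gas-phase electronic energy, counted from the separate molecules, where nothing else is named. How high is the step? The calculation arrives at a barrier that comes to 21.5 kcal/mol. The blind forecast of 12.0 kcal/mol for the barrier ended up 9.5 kcal/mol too low. The path began from one starting conformer.

The next question concerns the forming contact. The optimised structures carry an N9-C6 distance of 1.51 Å at the end of the path and an N9-C6 distance of 2.01 Å at the transition state. The forecast of 2.05 Å for N9-C6 turned out 0.04 Å too long. GFN2-xTB supplied both the charges and the Wiberg bond orders. The two changing bonds carry a bond order of 0.34 for N9-C6 in the transition structure and a bond order of 0.45 for C6-Br5. The remaining question concerns the bond to bromine. Here the optimised structures have C6-Br5 of length 1.96 Å at the reactant end of the path and a C6-Br5 distance of 2.55 Å at the saddle. The guess of 2.50 Å for C6-Br5 turned out 0.05 Å too short. The potential was built to copy ωB97M-V/def2-TZVPD.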